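`Fc1cc(F)cc([C@H:8]2[CH:4]=[CH:5][O:1]2)c1`

What does swapping the group on C8 do to the barrier for opening this four-membered ring?

Let us start with the drawings, before any energy. Both reactants are rings of four atoms with one oxygen in the ring: `Fc1cc(F)cc([C@H:8]2[CH:4]=[CH:5][O:1]2)c1` and `C[Si](C)(C)[C@H:8]1[CH:4]=[CH:5][O:1]1`. The group that varies sits on C8, and C8 is itself a reacting atom, bonded to O1 in the ring. One member carries 3,5-difluorophenyl there, the other trimethylsilyl. Nothing else differs. Written with its labels, the 3,5-difluorophenyl member goes `Fc1cc(F)cc([C@H:8]2[CH:4]=[CH:5][O:1]2)c1>>Fc1cc(F)cc(/[CH:8]=[CH:4]/[CH:5]=[O:1])c1`, and the trimethylsilyl member goes `C[Si](C)(C)[C@H:8]1[CH:4]=[CH:5][O:1]1>>C[Si](C)(C)/[CH:8]=[CH:4]/[CH:5]=[O:1]`. O1-C8 breaks. In the open chain O1-C5 rises to a double bond, C4-C8 rises to a double bond and C5-C4 drops to a single bond.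

Now think about what the group on C8 might do. The forecaster reasoned that electron density would flow from C8 toward O1 as that bond stretched. It reasoned that a group able to feed electrons into C8 should help the transition state. The forecaster expected the trimethylsilyl group to do this well through its high-lying carbon-silicon bond. The forecaster thought the 3,5-difluorophenyl group could conjugate with the forming double bond, but it reasoned that the two fluorines would blunt that help. The forecaster concluded that the trimethylsilyl member would have the lower barrier, and it guessed a definite gap between the two.

What follows is electronic energy at ωB97M-V/def2-TZVP on geometries from B3LYP-D3(BJ)/def2-SVP in the gas phase wherever nothing else is named, with each barrier counted from the reactant at its lowest located minimum. Now the two barriers: the blind forecast that the trimethylsilyl member would have the lower barrier does not hold: the barrier in electronic energy above the reactant at its lowest located minimum at ωB97M-V/def2-TZVP//B3LYP-D3(BJ)/def2-SVP in the gas phase for the 3,5-difluorophenyl member, 22.2 kcal/mol, is lower than that for the trimethylsilyl member, 28.3 kcal/mol. The blind forecast of 2.0 kcal/mol for the gap by which the trimethylsilyl member would lie below the other, both barriers taken in electronic energy above the reactant at its lowest located minimum at ωB97M-V/def2-TZVP//B3LYP-D3(BJ)/def2-SVP in the gas phase, came out 8.1 kcal/mol too large. Going from one group to the other on C8, the barrier in electronic energy above the reactant at its lowest located minimum at ωB97M-V/def2-TZVP//B3LYP-D3(BJ)/def2-SVP in the gas phase of the 3,5-difluorophenyl member lies 6.1 kcal/mol below that of the trimethylsilyl member.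

Let us look inside the two transition states. The charges are IAO charges and the bond orders are of Wiberg's kind, in the IAO basis, at B3LYP-D3(BJ)/def2-SVP. The group stands on C8, and the bond to ask about is the one that breaks there. The optimised structures have O1-C8 measuring 1.97 Å at the transition state of the 3,5-difluorophenyl member and O1-C8 measuring 2.00 Å at the transition state of the trimethylsilyl member. On the position along the path, the transition state is central in both members.

Next, look at the atom that carries the group: the charge on C8 at the transition state of the 3,5-difluorophenyl member, 0.08 e, is more positive than that at the transition state of the trimethylsilyl member, -0.18 e. At the other end of the breaking bond, the charge on O1 at the transition state of the trimethylsilyl member, -0.43 e, and that at the transition state of the 3,5-difluorophenyl member, -0.42 e, are about the same.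

Then see where the step ends: the reaction energy in electronic energy between the separate, relaxed molecules of the two sides at ωB97M-V/def2-TZVP//B3LYP-D3(BJ)/def2-SVP in the gas phase for the trimethylsilyl member, -27.5 kcal/mol, and that for the 3,5-difluorophenyl member, -27.8 kcal/mol, are about the same.

Last, take the barriers from the method that supplied the geometries: the barrier in electronic energy above the reactant at its lowest located minimum at B3LYP-D3(BJ)/def2-SVP in the gas phase for the 3,5-difluorophenyl member, 17.9 kcal/mol, is lower than that for the trimethylsilyl member, 25.4 kcal/mol.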